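Let us read `C/C=[C:7](/N)[C:3](=[C:6](N)N)[NH2:9]>>C/C=[C:7](/N)[C:6](N)(N)[C-:3]=[NH2+:9]` off the board before we ask for any number. In the reactant `C/C=[C:7](/N)[C:3](=[C:6](N)N)[NH2:9]`, C3 carries the amino nitrogen N9, is drawn with a double bond to C6, and has a single bond to C7. C6 bears two amino groups. C7 bears an amino group of its own and is the inner carbon of a propenyl unit. In the product `C/C=[C:7](/N)[C:6](N)(N)[C-:3]=[NH2+:9]`, C7 sits on C6, which now has four single bonds: two to amino groups, one to C7, one to C3. C3 is left with two neighbours only, C6 and N9, and is drawn with a negative formal charge next to a positively charged N9.

So the bookkeeping is brief. C6-C7 forms, C3-C7 breaks. C3-C6 drops to a single bond, and C3-N9 rises to a double bond. The three carbons C3, C6 and C7 make up a three-membered ring of reacting atoms at the saddle point.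

What would one say from the drawings alone? The forecaster reasoned that this step is the reverse of an easy collapse of a divalent carbon centre into an alkene. It reasoned that the forward direction should therefore cost the energy of giving up the conjugated double bond, with a further hump added. The forecaster thought that the amino groups would soften this cost, but it expected the barrier to remain high. From that the forecaster inferred a product-like bridged saddle point. In such a structure the forming bond to C6 should be shorter than the breaking bond to C3, and the forecaster expected the new bond to be the more advanced in bond order.

Now the geometry of the three-membered ring. The calculation gives the two bonds to C7 like this: C6-C7 at the transition state, 1.90 Å, and C3-C7, 1.92 Å, are about the same. On the forming bond, the blind forecast of 1.80 Å for C6-C7 at the transition state is 0.10 Å shorter than the calculated value and counts as a hit. On the breaking bond, the forecast of 2.00 Å for C3-C7 is 0.08 Å longer than the calculated value and counts as a hit.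

Lengths are one measure; how much bonding sits in each contact is another. A word on definitions: by bond order is meant the Wiberg bond order in the IAO basis, by charge the IAO charge, at B3LYP-D3(BJ)/def2-SVP on the data set's geometries. The calculation gives a C6-C7 bond order of 0.48 at the transition state and a C3-C7 bond order of 0.43. On how far each has come: C6-C7 has made 51% of its change in bond order, and C3-C7 has made 61% of its change in bond order. On the two changing bonds: the blind forecast that C6-C7 would be further along than C3-C7 at the transition state has the numbers leaning against it: they put C3-C7 ahead, though not by enough on every measure for a firm call. As for where the saddle point stands between the two sides, on average the two forming and breaking bonds stand at 56% of their change in bond order at the transition state, and the transition state is central.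

What about the two bonds that keep their atoms? For these the calculation gives a C3-C6 bond order of 1.20 at the transition state and a C3-N9 bond order of 1.28. And where does the charge sit in the ring? We find -0.23 e on C3, 0.26 e on C6 and 0.08 e on C7.

Now we can ask how high all this lies. For the convention: energies are given in electronic energy at B3LYP-D3/TZVP in the gas phase, unless something else is named, and a barrier is counted from the reactant as the data set optimised it on its own. The saddle point and the energies, at B3LYP-D3/TZVP, come from the RGD1 data set, which assigned the saddle point to this reaction with a trained classifier and reports no path followed from it at a DFT level; ours, on the data set's geometries, are the bond orders and charges, at B3LYP-D3(BJ)/def2-SVP. The calculation gives a barrier in electronic energy at B3LYP-D3/TZVP in the gas phase (above the reactant as the data set optimised it on its own) that comes to 67.3 kcal/mol. On the barrier: the blind forecast of 52.0 kcal/mol for the barrier in electronic energy at B3LYP-D3/TZVP in the gas phase (above the reactant as the data set optimised it on its own) lies 15.3 kcal/mol under the calculated value. How do the two sides compare? The calculation gives a reaction energy of 44.1 kcal/mol in electronic energy at B3LYP-D3/TZVP in the gas phase (between the molecules of the two sides, each as the data set optimised it on its own). For the way back, the calculation gives a 23.2 kcal/mol reverse barrier in electronic energy at B3LYP-D3/TZVP in the gas phase (above the product as the data set optimised it on its own).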